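How do the two paths that join `[CH2:1]=[CH:6][C:7](=[CH2:8])OC` and `[CH:9]#[C:4]C#N` into a six-membered ring compare at their transition states?

The ring of atoms in which the bonds change holds six carbons: C1, C6, C7 and C8 of the diene, and C4 and C9 of the alkyne. The methoxy group stands on C7, and C1 and C8 are the two methylene ends of the diene. In the alkyne, C4 carries the cyano group and C9 carries a hydrogen. Each methylene end must bond to one alkyne carbon, and the alkyne can be placed in two ways round.

The para path is drawn as `CO[C:7]([CH:6]=[CH2:1])=[CH2:8].N#C[C:4]#[CH:9]>>CO[C:7]1=[CH:6][CH2:1][C:4](C#N)=[CH:9][CH2:8]1`. Here C1-C4 and C8-C9 form. The meta path is drawn as `CO[C:7]([CH:6]=[CH2:1])=[CH2:8].N#C[C:4]#[CH:9]>>CO[C:7]1=[CH:6][CH2:1][CH:9]=[C:4](C#N)[CH2:8]1`. Here C1-C9 and C8-C4 form. Two bonds form on each path, and the names come from the drawn products. In the para product C4 stands across the ring from C7, with the cyano group opposite the methoxy group. In the meta product C4 is bonded to C8, with one ring atom between C4 and C7. The rest of the electron reorganisation is common to both drawings: C6-C7 rises to a double bond, C1-C6 drops to a single bond, C7-C8 drops to a single bond, and C4-C9 drops to a double bond.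

As a convention for the bond changes and atomic charges below, the bond orders are of Wiberg's kind, in the IAO basis and the charges are IAO charges, at B3LYP-D3(BJ)/def2-SVP. Three questions are open. How far along each path does the transition state stand? How high is each barrier? How evenly do the two new bonds develop on each path?

The position of the saddle points comes straight from the calculation: the transition state is early in both paths. Set against each other by progress, the two paths are about the same in the mean share of their change in bond order that the two forming bonds have made, the charge on C1 and the charge on C8, all at the transition state.

The heights come next, and unless the sentence names something else, read every energy as electronic energy at ωB97M-V/def2-TZVP on geometries from B3LYP-D3(BJ)/def2-SVP in the gas phase and every barrier as measured from the separated molecules. Side by side, the barrier in electronic energy above the separated molecules at ωB97M-V/def2-TZVP//B3LYP-D3(BJ)/def2-SVP in the gas phase on the meta path, 21.0 kcal/mol, and that on the para path, 21.0 kcal/mol, are about the same. For the gap between the two paths, the barrier in electronic energy above the separated molecules at ωB97M-V/def2-TZVP//B3LYP-D3(BJ)/def2-SVP in the gas phase of the para path and that of the meta path lie 0.0 kcal/mol apart, which counts as about the same. On this count, the meta path and the para path lie too close to name a winner.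

What of the two rings once they have closed? The reaction energy in electronic energy between the separate, relaxed molecules of the two sides at ωB97M-V/def2-TZVP//B3LYP-D3(BJ)/def2-SVP in the gas phase on the meta path, -68.5 kcal/mol, and that on the para path, -68.7 kcal/mol, are about the same.

What differs between the two transition states, then? The evenness of bond making is the place to begin, and the synchronicity at the meta transition state, 0.74, is larger than that at the para transition state, 0.55. Which bond has come further on the meta path, where C1 meets C9 and C8 meets C4? At the meta transition state, C1-C9 is further along than C8-C4. And on the para path, where C1 meets C4 and C8 meets C9? At the para transition state, C1-C4 is less advanced than C8-C9.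

The alkyne carbons offer a second contrast. Turning to them, the calculation shows a charge of -0.11 e on C4 at the para transition state and a charge of -0.14 e on C9. Beside these stand a charge of -0.08 e on C4 at the meta transition state and a charge of -0.15 e on C9.

For the reader to weigh beside the barriers above, the barrier in electronic energy above the separated molecules at B3LYP-D3(BJ)/def2-SVP in the gas phase on the para path, 13.4 kcal/mol, is lower than that on the meta path, 14.6 kcal/mol.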